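How high is the barrier of `[CH2:3]=[N+:6]=[N-:1].O=C(C(F)(F)F)[C:8]1=[CH:7]CCC1>>O=C(C(F)(F)F)[C@@:8]12CCC[C@@H:7]1[CH2:3][N:6]=[N:1]2`, and how far does its number depend on the level of theory?

Start with the bonds that have to be made. C3-C7 has to form, and N1-C8 has to form. C3 is the methylene end of the three-atom chain C3, N6, N1. C7 and C8 are the two alkene carbons of the five-membered carbon ring in the other molecule. C8 also bears the carbonyl group with its trifluoromethyl group, and C7 bears a hydrogen. On the way to the product, C3-N6 drops to a single bond, and C7-C8 drops to a single bond. The atoms C3, N6, N1, C8 and C7 then make up a new five-membered ring, which shares C7 and C8 with the old ring.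

As drawn, from left to right, this step is a 1,3-dipolar cycloaddition of a diazo compound to an alkene.

The saddle point and the minima on both sides were optimised at B3LYP-D3(BJ)/def2-SVP in gas phase, and every other level here is a single point on those geometries. At the saddle point the reacting atoms form a ring of five atoms, and the carbonyl group on C8 is s-cis, with its oxygen on the same side of its bond to C8 as the double bond C7-C8.

Three questions are open. How high is the saddle point at the level of its own geometry? What do the single points give for it? And how far do those numbers lie from the first one?

What follows is electronic energy at B3LYP-D3(BJ)/def2-SVP in the gas phase, with each barrier counted from the separated molecules, wherever nothing else is named. For the first question, the calculation finds a barrier of 4.8 kcal/mol in electronic energy above the separated molecules at B3LYP-D3(BJ)/def2-SVP in the gas phase. The single point that keeps the functional and changes the basis set yields a barrier of 3.6 kcal/mol in electronic energy above the separated molecules at B3LYP-D3(BJ)/6-31G(d)//B3LYP-D3(BJ)/def2-SVP in the gas phase. The single point that changes both functional and basis set yields a barrier of 6.5 kcal/mol in electronic energy above the separated molecules at PBE0-D3(BJ)/def2-TZVP//B3LYP-D3(BJ)/def2-SVP in the gas phase.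

What about the product `O=C(C(F)(F)F)[C@@:8]12CCC[C@@H:7]1[CH2:3][N:6]=[N:1]2`, with C3-C7 and N1-C8 in place? The level of the geometry assigns the step a reaction energy that comes to -29.9 kcal/mol in electronic energy between the separate, relaxed molecules of the two sides at B3LYP-D3(BJ)/def2-SVP in the gas phase. The first single point assigns it a reaction energy that comes to -33.4 kcal/mol in electronic energy between the separate, relaxed molecules of the two sides at B3LYP-D3(BJ)/6-31G(d)//B3LYP-D3(BJ)/def2-SVP in the gas phase. The second assigns it a reaction energy that comes to -34.2 kcal/mol in electronic energy between the separate, relaxed molecules of the two sides at PBE0-D3(BJ)/def2-TZVP//B3LYP-D3(BJ)/def2-SVP in the gas phase.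

That leaves the shifts of the barrier, taken in the same order. For the first single point, in electronic energy in the gas phase, the change from B3LYP-D3(BJ)/def2-SVP to B3LYP-D3(BJ)/6-31G(d)//B3LYP-D3(BJ)/def2-SVP lowers the barrier, counted from the separated molecules, by 1.2 kcal/mol. For the second, in electronic energy in the gas phase, the change from B3LYP-D3(BJ)/def2-SVP to PBE0-D3(BJ)/def2-TZVP//B3LYP-D3(BJ)/def2-SVP raises the barrier, counted from the separated molecules, by 1.7 kcal/mol.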